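`CC(=O)[C:2]#[N+:3][O-:1].CO/[CH:5]=[CH:9]/C=O`

I start with the ring. Five atoms take part: O1, N3, C2, C5 and C9. Three of them come from `CC(=O)[C:2]#[N+:3][O-:1]`, where C2 carries an acetyl group and is drawn with a triple bond to N3, and N3 is bonded to O1. The formal charges are plus on N3 and minus on O1. The other two atoms come from `CO/[CH:5]=[CH:9]/C=O`. There C5 bears the methoxy group, C9 bears the aldehyde group, and a double bond joins them.

Now the product, `CO[C@H:5]1[C:2](C(C)=O)=[N:3][O:1][C@@H:9]1C=O`. I trace the ring as drawn: C5, C2, N3, O1, C9, and back to C5. That tells me what must happen. C2-C5 forms. O1-C9 forms. Those are the two new bonds. C2-N3 drops to a double bond. C5-C9 drops to a single bond. N3 and O1 are drawn with a single bond on both sides, and I leave that pair alone.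

I write down my questions. Where do the atoms stand near the start of the stretch in which the bonds change? How high is the top? Where on that stretch is the top? And which of the two new bonds comes along earlier?

I need conventions for this. On words: by bond order is meant the Wiberg bond order in the IAO basis, by charge the IAO charge. On energies: unless something else is named, an energy here is an electronic energy at B3LYP-D3(BJ)/def2-SVP in the gas phase, and a barrier is counted from the complex of the two partners.

I begin at the reactant end and look at the two gaps, carbon to carbon and oxygen to carbon. 2% into the stretch of the path in which the bonds change, the electronic energy at B3LYP-D3(BJ)/def2-SVP in the gas phase stands at 11.9 kcal/mol above the complex of the two partners; C2-C5 is 2.46 Å long (bond order 0.07), O1-C9 is 2.70 Å long (0.03).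

I note both distances and both bond orders and move on. The next thing to find is the saddle point. For its place, the transition state comes at 33% of the stretch of the path in which the bonds change. I want the two gaps there as well, side by side. 33% into the stretch of the path in which the bonds change, the electronic energy at B3LYP-D3(BJ)/def2-SVP in the gas phase stands at 18.2 kcal/mol above the complex of the two partners; C2-C5 is 2.07 Å long (bond order 0.36), O1-C9 is 2.42 Å long (0.19).

That is the top of this path, and I state its height once, properly. The calculation finds a barrier in electronic energy above the complex of the two partners at B3LYP-D3(BJ)/def2-SVP in the gas phase that comes to 18.2 kcal/mol. On the same geometry, the second method yields a barrier in electronic energy above the complex of the two partners at ωB97M-V/def2-TZVP//B3LYP-D3(BJ)/def2-SVP in the gas phase that comes to 21.1 kcal/mol.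

Now I go past the top, to the middle of the stretch. Again I watch the same two contacts, and I keep an eye on the energy. 50% into the stretch of the path in which the bonds change, the electronic energy at B3LYP-D3(BJ)/def2-SVP in the gas phase stands at 13.6 kcal/mol above the complex of the two partners; C2-C5 is 1.82 Å long (bond order 0.65), O1-C9 is 2.27 Å long (0.35).

I compare this set with the earlier ones for myself, pair by pair, length against length and bond order against bond order. I do not need a further point for my questions.

One question is still open, the sequence of the two new bonds. Each bond has its own midpoint marker, and I take the carbon-carbon one. C2-C5 reaches half of its change at 40% of the stretch of the path in which the bonds change. Then the oxygen-carbon one. O1-C9 reaches half of its change at 61% of that stretch. As for the sequence itself, along the path C2-C5 changes before O1-C9.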